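`C[C@@:9]12[CH:10]=[CH:1][C@@H:2]([O:11][C:4]1=O)[CH:3]=[C:6]2C(F)(F)F>>C[c:9]1[cH:10][cH:1][cH:2][cH:3][c:6]1C(F)(F)F.O=[C:4]=[O:11]`

`C[C@:9]12[CH:10]=[CH:1][C@H:2]([O:11][C:4]1=O)[CH:3]=[C:6]2CO>>C[c:9]1[cH:10][cH:1][cH:2][cH:3][c:6]1CO.O=[C:4]=[O:11]`

Each of the two reactions drawn here, read from left to right, is a retro-Diels-Alder loss of carbon dioxide from the bicyclic adduct of a 2-pyrone and an alkyne.

Same in both: the core. Each starting molecule is a six-membered carbon ring spanned by an ester bridge. The bridge runs from C9 through the carbonyl carbon C4 and the ring oxygen O11 to C2. These two bridgeheads are also linked through the carbon ring by two drawn double bonds, C10-C1 on one side and C6-C3 on the other. C9 carries a methyl group, C2 a hydrogen.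

Two bonds break, C9-C4 and C2-O11, and no bond forms between atoms that were apart. The whole bridge leaves: C4 keeps its carbonyl oxygen, O11-C4 rises to a double bond, and the fragment is carbon dioxide. The carbon ring stays in place as a benzene ring.

One group differs, the substituent on C6: a trifluoromethyl group in the trifluoromethyl member, a hydroxymethyl group in the hydroxymethyl member. C6 is an end of neither breaking bond. It is bonded directly to C9, an end of C9-C4, and reaches C2 through C3. So the group sits next to a reacting atom. The products of each member are carbon dioxide and a benzene ring with the methyl group and the varied group on neighbouring carbons, C9 and C6.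

Both members' barriers are counted from the reactant at its lowest located minimum; one set of geometries, from B3LYP-D3(BJ)/def2-SVP, serves both kinds of energy, and the harmonic frequencies come from there too; the numbers compared are barriers at B3LYP-D3(BJ)/def2-SVP in the gas phase; which barrier is the lower is said only for gaps over 1.0 kcal/mol; a free energy here means 298.15 K and an ideal gas at 1 atm for every molecule.

The trifluoromethyl member comes to a barrier of 14.9 kcal/mol in electronic energy, the hydroxymethyl member to one of 14.0 kcal/mol; with 0.9 kcal/mol between the two, the barriers are too close to call.

The trifluoromethyl member's barrier stands at 13.0 kcal/mol and the hydroxymethyl member's at 11.8 kcal/mol in free energy: the two lie 1.2 kcal/mol apart, and the hydroxymethyl member has the lower barrier.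

The change from electronic energy to free energy moves the trifluoromethyl member's barrier by -1.9 kcal/mol and the hydroxymethyl member's by -2.2 kcal/mol; the gap between the two, counted as the hydroxymethyl member's barrier less the trifluoromethyl member's, changes from -0.9 kcal/mol to -1.2 kcal/mol, by 0.3 kcal/mol.

Over 329 counted pairs, made of 247 reactions of this class, barriers move by 1.9 kcal/mol in the median, gaps by 0.2 kcal/mol, each taken without its sign; in eight of ten pairs the gap moves by 0.4 kcal/mol at most; 129 of the pairs have a gap that is called in electronic energy: in free energy the order is kept in 103 of these, turned round in none and too close to call in 26; this pair is one of those counted.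

As for a further pair of this class, the gap in electronic energy carries over to free energy as it is, within 0.4 kcal/mol in eight cases of ten; the barriers themselves move at least twice as far: 1.9 kcal/mol in the median against 0.2 kcal/mol; these numbers leave aside how near the harmonic treatment comes to the truth.

The gap of this pair moves by 0.3 kcal/mol, which lies within the 0.4 kcal/mol that covers eight cases of ten; the order of the two is too close to call in electronic energy and called in free energy, with the hydroxymethyl member the lower.

How often such an estimate holds was counted on some computed cases of the class; for further cases it may hold less often.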